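`C=[C:5](OC)[O:8][CH:3](N)[O:9]C`

Read the reactant atom by atom and the reacting centres are already in view. C3 is a saturated carbon that bears one hydrogen and three heteroatoms: the amino group, O8 and O9. O9 carries a methyl group, so it is a methoxy oxygen on C3. O8 links C3 to C5. C5 in turn is a doubly bonded carbon with a methylene end and a second methoxy group, and that second methoxy group is on none of the bonds that change. The reaction as drawn is `C=[C:5](OC)[O:8][CH:3](N)[O:9]C>>N[CH:3]=[O:8].C=[C:5](OC)[O:9]C`.

Comparing the two sides gives the bond changes. C5-O9 forms, C5-O8 breaks and C3-O9 breaks, while C3-O8 rises to a double bond. C3, O8 and the amino group leave as `N[CH:3]=[O:8]`, and C5 keeps its methylene end and carries two methoxy groups in `C=[C:5](OC)[O:9]C`. The reacting atoms C5, O8, C3 and O9 form a ring of four atoms at the transition state.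

The forecaster reasoned from the groups on C3. It reasoned that the amino group and O8 would push electron density into C3 as C3-O9 stretched. The forecaster assumed that this loosening would give C3 strongly stabilised cationic character and O9 alkoxide character. It reasoned that C5 would be a poor electrophile. It expected O9 to add to C5 only once O9 was largely detached from C3. Cleavage of C5-O8 was expected to be the last event. The forecaster concluded that one transition state would be crossed in two recognisable stages. The first stage would be an ion-pair-like loosening of C3-O9, and the second would be a substitution at C5. The forecaster reasoned that the transition state would sit near the middle of the coordinate, with both bonds at C5 partial at the saddle. It reasoned that the small ring would raise the barrier, and it reasoned that the stabilised cation at C3 would lower it.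

With those expectations in place, the path can be followed from the reactant end. Barriers are counted from the minimum at the reactant end of the path; unless something else is named they are given in electronic energy, in the gas phase, at B3LYP-D3(BJ)/def2-SVP. The bond orders are of Wiberg's kind, in the IAO basis.

The place to begin is the ring of reacting atoms: the contact that is to become a bond, and the two bonds that are to go. At 3% of the stretch of the path in which the bonds change the electronic energy at B3LYP-D3(BJ)/def2-SVP in the gas phase is 18.8 kcal/mol above the minimum at the reactant end of the path, with C5-O9 at 2.17 Å (bond order 0.06), C5-O8 at 1.39 Å (0.96), C3-O9 at 1.46 Å (0.88).

The same three distances and their bond orders are what to read next, at a point further along the stretch. At 50% of that stretch the energy is 56.7 kcal/mol, with C5-O9 at 1.74 Å (bond order 0.50), C5-O8 at 1.72 Å (0.52), C3-O9 at 1.85 Å (0.41). The point at 50% of that stretch is not the path's end: its energy stands 70.8 kcal/mol above the minimum at the product end of the path. The step as a whole has a reaction energy in electronic energy between the minima at the two ends of the path at B3LYP-D3(BJ)/def2-SVP in the gas phase that comes to -14.1 kcal/mol.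

How high is the saddle point that separates the two ends? The calculation arrives at a barrier in electronic energy above the minimum at the reactant end of the path at B3LYP-D3(BJ)/def2-SVP in the gas phase that comes to 56.8 kcal/mol. Right beside it stands a barrier in electronic energy above the minimum at the reactant end of the path at ωB97M-V/def2-TZVP//B3LYP-D3(BJ)/def2-SVP in the gas phase that comes to 59.6 kcal/mol. The blind forecast of 30.0 kcal/mol for the barrier in electronic energy above the minimum at the reactant end of the path at B3LYP-D3(BJ)/def2-SVP in the gas phase was 26.8 kcal/mol too low.

Where along the stretch does the transition state stand? The transition state lies at 51% of the stretch of the path in which the bonds change. On the matter of position, the blind forecast that the transition state would be central holds: judged by how far the bond changes have come, the transition state is central.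

Do the two bonds at C5 change together or one after the other? Along the path C5-O8 and C5-O9 change together. At the transition state, C5-O8 and C5-O9 are about equally far along.

Two marks on the stretch deal with the two bonds that break. C3-O9 reaches half of its change at 45% of the stretch of the path in which the bonds change. C5-O8 reaches half of its change at 51% of that stretch. As to the sequence, the blind forecast that C3-O9 would change before C5-O8 along the path has the numbers leaning in its favour: they put C3-O9 ahead, though not by enough on every measure for a firm call.

And what of the form of the path as a whole? The forecast that the path would run in two stages does not hold: the path has a single stage.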